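Notes to self on this step: `C[C:2](=O)[O:1]/[C:5](O)=[C:9](\C)O>>C[C:2](=O)[C:9](C)(O)[C:5](O)=[O:1]`.

On seeing these structures, the forecaster thought of an acetyl group migrating from O1 over to the enol carbon C9. Reading the drawing myself: in the reactant O1 links C2 to C5, C5 carries a hydroxyl group, and C9 carries a hydroxyl group and a methyl group. Going across, C2-C9 forms, C2-O1 breaks, C5-O1 rises to a double bond and C5-C9 drops to a single bond. At the transition state the reacting atoms O1, C2, C9 and C5 form a ring of four atoms.

The forecaster reasoned that the two hydroxyl groups and the ester oxygen would make C9 nucleophilic, though it was mistaken to count the hydroxyl group on C9 itself, which pushes π density towards C5. It expected C9 to attack the electrophilic carbon C2 as C2-O1 loosened. The forecaster argued that the small ring would push the barrier up. It also thought that C2 would have to pyramidalise partway before its bond to O1 was well broken. The forecaster guessed the barrier height for an uncatalysed step through so small a ring. The forecaster reasoned that a product lying well below the reactant should keep the transition state from being late. It thought that the small ring would force the forming and the breaking bond to progress at once. The forecaster concluded that the transition state would be central. The forecaster guessed a length for each bond, with C2-C9 expected to stay somewhat longer than C2-O1.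

Now to the calculation, and a convention to keep in mind from here on: the level is ωB97M-V/def2-TZVP//B3LYP-D3(BJ)/def2-SVP in the gas phase and the energies are given in electronic energy, unless something else is named; a barrier is counted from the minimum at the reactant end of the path. The saddle point on this path has a single imaginary frequency of 486i cm-1.

Height of the climb, across three functionals: on the geometries optimised at B3LYP-D3(BJ)/def2-SVP, the saddle point's and those of the minima on both sides, the barrier in electronic energy above the minimum at the reactant end of the path in the gas phase comes to 44.6 kcal/mol at B3LYP-D3(BJ)/def2-SVP, 46.2 kcal/mol at M06-2X/def2-TZVP and 45.3 kcal/mol at ωB97M-V/def2-TZVP. The blind forecast of 38.0 kcal/mol for the barrier in electronic energy above the minimum at the reactant end of the path at ωB97M-V/def2-TZVP//B3LYP-D3(BJ)/def2-SVP in the gas phase was 7.3 kcal/mol too low. The step as a whole comes with a -15.8 kcal/mol reaction energy in electronic energy between the minima at the two ends of the path at ωB97M-V/def2-TZVP//B3LYP-D3(BJ)/def2-SVP in the gas phase.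

Next, the geometry of the ring, taking the new bond to carbon on its own. The saddle point carries a C2-C9 distance of 2.32 Å at the transition state, and the path ends with a C2-C9 distance of 1.56 Å at the product end of the path. The blind forecast of 2.05 Å for C2-C9 at the transition state was 0.27 Å too short.

The bond that breaks gets the same treatment. The path opens with a C2-O1 distance of 1.35 Å at the reactant end of the path, and the saddle point has a C2-O1 distance of 1.88 Å at the transition state. As for this oxygen side of the ring, the forecast of 1.90 Å for C2-O1 was 0.02 Å too long, which counts as a hit.

For the electronic side of things, a definition: by bond order is meant the Wiberg bond order in the IAO basis, by charge the IAO charge, at B3LYP-D3(BJ)/def2-SVP. The oxygen of the breaking bond shows O1 with a charge of -0.32 e at the reactant end of the path, then O1 with a charge of -0.53 e at the transition state. Its carbon partner shows C2 with a charge of 0.53 e at the reactant end of the path, then C2 with a charge of 0.44 e at the transition state.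

Bond orders at the saddle point come next, the pair that forms and breaks taken separately from the remaining pair. The calculation has C2-C9 with a bond order of 0.22 and C2-O1 with a bond order of 0.36. The remaining two ring bonds stand as C5-O1 with a bond order of 1.19 and C5-C9 with a bond order of 1.26.

Now the question of how far each bond has come. C2-C9 stands at 22% of its change in bond order, and C2-O1 stands at 68% of its change in bond order. Against the forecaster's guess that the two bonds would progress at once, C2-O1 runs ahead of C2-C9. On average the two forming and breaking bonds stand at 45% of their change in bond order, with a synchronicity of 0.49 at the transition state. The motion across the saddle tells the same thing in its own units: of the stretching of the two forming and breaking bonds in the imaginary mode, C2-O1 makes up 79%. Along the path the bonds change in one stage, and along the path C2-O1 changes before C2-C9.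

Where the saddle point sits on the path: the blind forecast that the transition state would be central holds: the saddle point is central.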